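Note to self: start with what the forecaster had. It saw the structures, the bonds that change, the level, the medium and the question asked, and it saw no number from the calculation. The reaction as drawn: `Fc1c(F)c(F)c([N:2]=[N+:1]=[N-:4])c(F)c1F.C/[CH:3]=[CH:9]/C>>C[C@H:3]1[N:2](c2c(F)c(F)c(F)c(F)c2F)[N:1]=[N:4][C@@H:9]1C`

The step drawn here, read from left to right, is a 1,3-dipolar cycloaddition of an azide to an alkene. Partner A is `[N-:4]=[N+:1]=[N:2]c1c(F)c(F)c(F)c(F)c1F`, which bears N1, N2 and N4, and partner B is `C/[CH:3]=[CH:9]/C`, which bears C3 and C9.

Reading the drawing: N2 carries the pentafluorophenyl ring, N1 is the middle nitrogen and N4 is the free end of the azide. C3 and C9 each carry one methyl group and one hydrogen. N2-C3 forms and N4-C9 forms, which closes a five-membered ring made of N2, N1, N4, C9 and C3. As drawn, N2-N1 drops to a single bond and C3-C9 drops to a single bond.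

Now the forecaster's line of thought. The forecaster reasoned that the pentafluorophenyl group should pull electron density from the azide, and that the alkene with its two methyl groups should act as the donor. It expected a slow reaction from an alkene with no strong activation, and it guessed a figure for the climb from the complex. It reasoned that the two methyl groups should raise the barrier. The forecaster argued that an unsymmetrical azide should form its two new bonds to different extents. It expected N2-C3 to be the longer bond because an aryl-bearing N2 should be the poorer electrophile. It expected N4-C9 to be the shorter bond because N4 should be the more reactive end toward the alkene. The forecaster reasoned that a strongly exothermic step should have an early transition state, with both forming bonds still long.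

Now the computed path. The path has a single stage.

Begin with the product, where the calculation has N2-C3 at 1.47 Å at the product end of the path and N4-C9 at 1.48 Å. Back at the saddle point, the optimised structure has N2-C3 at 2.22 Å at the transition state. The forecast of 2.30 Å for N2-C3 proved 0.08 Å too long, which counts as a hit. Turning to the other forming bond, the same structure has N4-C9 at 2.11 Å. The forecast of 2.12 Å for N4-C9 proved 0.01 Å too long, which counts as a hit.

Lengths alone leave open how much bonding is there. The bond orders are of Wiberg's kind, in the IAO basis and the charges are IAO charges, at B3LYP-D3(BJ)/def2-SVP. In those terms the forming bonds show an N2-C3 bond order of 0.27 at the transition state and an N4-C9 bond order of 0.37. The azide chain has an N2-N1 bond order of 1.35 and an N4-N1 bond order of 2.09. The alkene unit has a C3-C9 bond order of 1.51. N2-C3 has covered 29% of the way to its product bond order, and N4-C9 has covered 38% of the way to its product bond order. On average the two forming bonds stand at 34% of their change in bond order. Concerning the look of the transition state, the blind forecast that the transition state would be early holds: this is an early transition state.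

Next, the frontier orbitals of the two partners. The gap from the HOMO of partner A to the LUMO of partner B at B3LYP-D3(BJ)/def2-SVP, 7.6 eV, is larger than the gap from the HOMO of partner B to the LUMO of partner A at B3LYP-D3(BJ)/def2-SVP, 4.8 eV. Charge moves between the partners as well: partner A has taken up 0.16 e of charge at the transition state, and partner B has given up 0.16 e of charge at the transition state. On the alkene carbons, the calculation starts from C3 with a charge of -0.14 e at the reactant end of the path and C9 with a charge of -0.14 e. The saddle point then has C3 with a charge of -0.06 e at the transition state and C9 with a charge of -0.12 e.

Now the energetics. Energies are given in electronic energy at ωB97M-V/def2-TZVP//B3LYP-D3(BJ)/def2-SVP in the gas phase and a barrier is counted from the complex of the two partners, unless something else is named. Across the whole step the calculation has a -26.8 kcal/mol reaction energy at ωB97M-V/def2-TZVP//B3LYP-D3(BJ)/def2-SVP in the gas phase, in electronic energy, between the minima at the two ends of the path.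

Reaching the saddle point takes a toll on both molecules. The electronic distortion energy of partner A at B3LYP-D3(BJ)/def2-SVP in the gas phase, 22.4 kcal/mol, is larger than that of partner B, 7.7 kcal/mol. Set against that comes an electronic interaction energy of -19.3 kcal/mol between the two distorted partners at the transition state at B3LYP-D3(BJ)/def2-SVP in the gas phase.

The remaining question is the height of the climb, level by level. On the geometries optimised at B3LYP-D3(BJ)/def2-SVP, the saddle point's and those of the minima on both sides, the barrier in electronic energy above the complex of the two partners in the gas phase comes to 17.7 kcal/mol at B3LYP-D3(BJ)/def2-SVP, 16.6 kcal/mol at B3LYP/6-31G(d), 19.7 kcal/mol at B3LYP-D3(BJ)/def2-TZVP, 22.4 kcal/mol at M06-2X/6-311+G(d,p) and 22.7 kcal/mol at ωB97M-V/def2-TZVP. The blind forecast of 26.0 kcal/mol for the barrier in electronic energy above the complex of the two partners at ωB97M-V/def2-TZVP//B3LYP-D3(BJ)/def2-SVP in the gas phase proved 3.3 kcal/mol too high.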